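Let us put the step on the board: `CCOC(=O)[CH2:9][C:1](C)(C)[N+:4](=[O:8])[O-:5]>>CCOC(=O)[CH:9]=[C:1](C)C.[N:4](=[O:8])[OH:5]`.

H9-O5 forms, H9-C9 breaks, C1-N4 breaks, and C9-C1 rises to a double bond. On the left, C1 carries two methyl groups and the nitro nitrogen N4, which bears O5 with its formal negative charge and O8 with its double bond. C9 is the neighbouring carbon, and it carries the ester group and H9. On the right stand two molecules, the ester `CCOC(=O)C=C(C)C` and `O=NO`.

As drawn, from left to right, this step is a five-centre loss of nitrous acid from a nitroalkane.

How high is the saddle point between these two sides? If a colleague asks us for the barrier, which number do we hand over? Does that number stay put when we change the kind of energy, and when we change the point from which we count?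

Before we write any energy, we agree that unless something else is named, barriers are counted from the reactant at its lowest located minimum and given in electronic energy, in the gas phase, at ωB97M-V/def2-TZVP//B3LYP-D3(BJ)/def2-SVP. The calculation places the saddle point at a 42.3 kcal/mol barrier above the reactant at its lowest located minimum, in electronic energy at ωB97M-V/def2-TZVP//B3LYP-D3(BJ)/def2-SVP in the gas phase. At the saddle point, the ester carbonyl group is s-cis to the forming C9-C1 double bond.

Now we walk through the kinds of energy, one term at a time. With the zero-point energy brought in, we stand at a 37.5 kcal/mol barrier above the reactant at its lowest located minimum, in electronic energy with zero-point energy at ωB97M-V/def2-TZVP//B3LYP-D3(BJ)/def2-SVP in the gas phase. Next comes the enthalpy, with a 37.7 kcal/mol barrier above the reactant at its lowest located minimum, in enthalpy at ωB97M-V/def2-TZVP//B3LYP-D3(BJ)/def2-SVP in the gas phase.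

By the free energy of activation we mean the Gibbs energy of the saddle point minus that of the starting minimum, at a stated temperature and standard state.

In the harmonic treatment, the calculation arrives at a 37.4 kcal/mol barrier above the reactant at its lowest located minimum, in free energy (harmonic, 1 atm) at ωB97M-V/def2-TZVP//B3LYP-D3(BJ)/def2-SVP in the gas phase. Moving to the other standard state, we write a 37.4 kcal/mol barrier above the reactant at its lowest located minimum, in free energy (harmonic, 1 M) at ωB97M-V/def2-TZVP//B3LYP-D3(BJ)/def2-SVP in the gas phase. Now the low modes get their own treatment, and we come to a 37.1 kcal/mol barrier above the reactant at its lowest located minimum, in free energy (low modes after Grimme, 1 atm) at ωB97M-V/def2-TZVP//B3LYP-D3(BJ)/def2-SVP in the gas phase. With the standard state moved once again, the saddle point stands at a 37.1 kcal/mol barrier above the reactant at its lowest located minimum, in free energy (low modes after Grimme, 1 M) at ωB97M-V/def2-TZVP//B3LYP-D3(BJ)/def2-SVP in the gas phase.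

Next, the starting point of the count. Everything on the board so far starts from the reactant at its lowest located minimum. The path also has a minimum at its reactant end, and that is a starting point of its own. Counted from there, the saddle point has a 42.0 kcal/mol barrier above the minimum at the reactant end of the path, in electronic energy at ωB97M-V/def2-TZVP//B3LYP-D3(BJ)/def2-SVP in the gas phase.

Where does the step lead? We return to the two molecules on the right.

The step has a reaction energy that comes to 14.4 kcal/mol between the minima at the two ends of the path, in electronic energy at ωB97M-V/def2-TZVP//B3LYP-D3(BJ)/def2-SVP in the gas phase.

The same path carries a reaction energy that comes to 16.5 kcal/mol between the minima at the two ends of the path, in electronic energy at B3LYP-D3(BJ)/def2-SVP in the gas phase.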